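The question: which bonds change in the step `C[C:4](C)=[C:9]=O.COC(C)=[C:2]=[O:6]>>CO/C(C)=[C:2]1\[C:4](C)(C)[C:9](=O)[O:6]1`, and what barrier does that step carry?

On the left stand two ketenes. In `C[C:4](C)=[C:9]=O` the terminal carbon C4 bears two methyl groups and is doubly bonded to the central carbon C9. C9 carries no substituent of its own: its neighbours are C4 and an unlabelled oxygen, which it holds by a second double bond. In `COC(C)=[C:2]=[O:6]` the central carbon C2 is doubly bonded to the terminal oxygen O6. On its other side C2 is doubly bonded to a carbon that bears a methoxy group and a methyl group, and that carbon has no label.

The right side is a single molecule, `CO/C(C)=[C:2]1\[C:4](C)(C)[C:9](=O)[O:6]1`, and it holds a four-membered ring of three carbons and one oxygen. Reading round the ring by its labels, C2 is joined to C4 and to O6, and C9 is joined to C4 and to O6. C4 keeps both methyl groups and is now a quaternary carbon. C9 keeps its unlabelled oxygen as a carbonyl group, and with O6 beside it this makes an ester group inside the ring. C2 keeps its double bond to the carbon with the methoxy and methyl groups, and this double bond stands outside the ring.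

Two bonds form, C4-C2 and C9-O6. The dimethyl ketene therefore joins the other ketene at both ends of a new ring. C4-C9 drops to a single bond, and C2-O6 drops to a single bond. Each ketene keeps one double bond: the carbon-oxygen one at C9, the carbon-carbon one at C2.

Energies are electronic, at B3LYP-D3(BJ)/def2-SVP; the barrier is counted from the complex of the two partners; each number in a solvent rests on single points at the gas-phase geometries and is set against the gas phase; 0.5 kcal/mol or less counts as about the same. The calculation gives this step a barrier of 15.4 kcal/mol in the gas phase. Acetonitrile lowers the barrier by 5.4 kcal/mol in the conductor-like model and lowers it by 4.7 kcal/mol in SMD. C4 carries its two methyl groups through the step. Toluene lowers the barrier by 2.8 kcal/mol in the conductor-like model and lowers it by 1.9 kcal/mol in SMD. Acetonitrile leaves the barrier 2.6 kcal/mol below where toluene leaves it, both in the conductor-like model. The ester group of the product holds C9 and O6. Charges are IAO charges. The labelled atoms are C2, C4, C9 and O6 as drawn: C4-C2 and C9-O6 form at them, and C4-C9 and C2-O6 each drop to a single bond. The labelled atoms bear 0.14 e more charge, whatever its sign, at the transition state than at the reactant end of the path. Take 100 steps computed alike whose labelled atoms bear over 0.10 e more charge, signs aside, at the transition state: acetonitrile in the conductor-like model lowers the barrier in 64 of them, leaves it about the same in 20 and raises it in 16; this step is among the 64 with the lower barrier; in SMD acetonitrile lowers this step's barrier.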